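The bonds to be made and broken can be read from the drawing: `COC(=O)Oc1cccc([C:1]#[N+:9][S-:4])c1.Br[C:8]#[CH:7]>>COC(=O)Oc1cccc(-[c:1]2[n:9][s:4][cH:7][c:8]2Br)c1`. The step drawn here, read from left to right, is a 1,3-dipolar cycloaddition of a nitrile sulfide to an alkyne. Two bonds form, C1-C8 and S4-C7, and no bond on the drawing breaks.

The nitrile sulfide is a chain of three atoms, C1, N9 and S4. C1 is tied to N9 by a triple bond, and N9 is joined to S4 by a single bond. N9 carries a formal positive charge and S4 a formal negative one. The only other neighbour of C1 is a benzene ring. That ring also carries a methyl carbonate group, bound through an oxygen atom, with one ring carbon between the two substituents. None of the bonds of this group is among those that change.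

The alkyne is bromoacetylene, a two-carbon molecule with a triple bond between C8 and C7. C8 carries the bromine and C7 carries the hydrogen. As drawn, the bromine-bearing C8 bonds to C1 of the nitrile sulfide, and the hydrogen-bearing C7 bonds to S4. N9 and S4 stay bonded to each other.

What is new in the product is a five-membered ring made of C1, N9, S4, C7 and C8, in which the two triple bonds and the two formal charges are gone. C1 bears the benzene ring, C8 the bromine and C7 the hydrogen.

Electronic energies in the gas phase, barriers from the separated molecules; both levels on geometries from B3LYP-D3(BJ)/def2-SVP. From B3LYP-D3(BJ)/def2-SVP to B3LYP-D3(BJ)/def2-TZVP this step's barrier goes from 7.5 kcal/mol to 9.2 kcal/mol: by +1.7 kcal/mol. Of its class 298 steps are computed alike: for them that move has a median of +2.4 kcal/mol, and eight of ten lie between +1.8 kcal/mol and +3.4 kcal/mol: this step lies under the lower end of that span. The barrier at B3LYP-D3(BJ)/def2-SVP with the class's median added came within 1.0 kcal/mol of the barrier at B3LYP-D3(BJ)/def2-TZVP in eight of ten or more of these steps: allow for as much on a next step of the class. Tried on this step: 9.9 kcal/mol expected, 9.2 kcal/mol found at B3LYP-D3(BJ)/def2-TZVP: off by 0.7 kcal/mol, inside the allowance.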